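I need two new bonds in `O=C[C:2]([CH:9]=[CH2:7])=[CH2:5].c1csc([CH:4]=[O:3])c1>>O=C[C:2]1=[CH:9][CH2:7][C@H:4](c2cccs2)[O:3][CH2:5]1`: C7-C4 and C5-O3. Nothing breaks outright. C4-O3 drops to a single bond. C7-C9 drops to a single bond. C2-C5 drops to a single bond. C9-C2 rises to a double bond. Now I walk around the new ring: C2, C9, C7, C4, O3, C5. That makes six atoms, closed by the two new bonds. The formyl group stays on C2, and the sulfur ring stays on C4. The step drawn here, read from left to right, is a hetero-Diels-Alder reaction of a diene with a heterodienophile.

Now my questions. How high is the saddle point of this step? Is that height one number or several? What does it depend on: the kind of energy, or the place I count from? I fix my convention before I take any number. Unless something else is named, an energy here is an electronic energy at ωB97M-V/def2-TZVP on geometries from B3LYP-D3(BJ)/def2-SVP in the gas phase, and a barrier is counted from the separated molecules. My starting figure is a barrier in electronic energy above the separated molecules at ωB97M-V/def2-TZVP//B3LYP-D3(BJ)/def2-SVP in the gas phase that comes to 22.9 kcal/mol.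

I keep the saddle point and go through the kinds of energy in turn. The next line in my notes is a barrier in electronic energy with zero-point energy above the separated molecules at ωB97M-V/def2-TZVP//B3LYP-D3(BJ)/def2-SVP in the gas phase that comes to 24.5 kcal/mol. After that I write down a barrier in enthalpy above the separated molecules at ωB97M-V/def2-TZVP//B3LYP-D3(BJ)/def2-SVP in the gas phase that comes to 23.8 kcal/mol. Then I reach a barrier in free energy (harmonic, 1 atm) above the separated molecules at ωB97M-V/def2-TZVP//B3LYP-D3(BJ)/def2-SVP in the gas phase that comes to 37.8 kcal/mol.

The soft vibrations are next. Low modes after Grimme means that each vibration's entropy lies between that of a harmonic oscillator and that of a free rotor, the softer the vibration the closer to the rotor, while zero-point energy and enthalpy stay harmonic. With that treatment I note a barrier in free energy (low modes after Grimme, 1 atm) above the separated molecules at ωB97M-V/def2-TZVP//B3LYP-D3(BJ)/def2-SVP in the gas phase that comes to 38.6 kcal/mol.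

The standard state is the last thing to change. I now have a barrier in free energy (harmonic, 1 M) above the separated molecules at ωB97M-V/def2-TZVP//B3LYP-D3(BJ)/def2-SVP in the gas phase that comes to 35.9 kcal/mol. With both changes made, I record a barrier in free energy (low modes after Grimme, 1 M) above the separated molecules at ωB97M-V/def2-TZVP//B3LYP-D3(BJ)/def2-SVP in the gas phase that comes to 36.7 kcal/mol.

Now the zero. The two partners can also meet as a complex, and I can count from there. Back at the bare kind of energy, I get a barrier in electronic energy above the complex of the two partners at ωB97M-V/def2-TZVP//B3LYP-D3(BJ)/def2-SVP in the gas phase that comes to 28.3 kcal/mol. In the free-energy count, the same saddle point carries a barrier in free energy (harmonic, 1 atm) above the complex of the two partners at ωB97M-V/def2-TZVP//B3LYP-D3(BJ)/def2-SVP in the gas phase that comes to 31.2 kcal/mol.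

How far apart do the two zeros lie? I check that at the geometry level. Counted from the complex of the two partners the barrier in electronic energy at B3LYP-D3(BJ)/def2-SVP in the gas phase is 7.2 kcal/mol higher than counted from the separated molecules. Keep basis-set superposition in mind: with a double-zeta basis, partners that sit close use each other's basis functions, so the complex and the saddle point both come out a few kcal/mol too low relative to the separated molecules.

That leaves where the step leads. The path closes with a reaction energy in electronic energy between the minima at the two ends of the path at B3LYP-D3(BJ)/def2-SVP in the gas phase that comes to -14.3 kcal/mol. I also note a reaction energy in electronic energy between the minima at the two ends of the path at ωB97M-V/def2-TZVP//B3LYP-D3(BJ)/def2-SVP in the gas phase that comes to -17.4 kcal/mol.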